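`c1cn(-c2ccc([C:3](C3CC3)=[O:5])cc2)cn1.[RuH:6]<-1<-2<-3<-4<-5<-6(<-[cH]7[c]1([cH]5[cH]2[c]3([cH]74)C(C)C)C)[O]CC[NH:1]6C`

On both sides of the step C3 keeps its cyclopropyl group and its imidazolyl-bearing benzene ring, and N1 keeps its methyl group and its ethylene tether to the oxygen on Ru6. The partners are a cyclopropyl aryl ketone and a cymene ruthenium hydride: `c1cn(-c2ccc([C:3](C3CC3)=[O:5])cc2)cn1.[RuH:6]<-1<-2<-3<-4<-5<-6(<-[cH]7[c]1([cH]5[cH]2[c]3([cH]74)C(C)C)C)[O]CC[NH:1]6C>>c1cn(-c2ccc([C@H:3](C3CC3)[OH:5])cc2)cn1.[Ru:6]1<-2<-3<-4<-5<-6([O]CC[N:1]1C)<-[c]1(C(C)C)[cH]2[cH]6[c]5([cH]3[cH]14)C`. Arrows mark atoms through which ligands lend electrons to the metal, and neighbouring carbons with arrows are held side-on as one unit. In the starting complex Ru6 carries cymene and an amino alkoxide. H6 sits on the metal, H1 sits on N1, and C3 holds O5 as a carbonyl group. What happens here is the reduction of a carbonyl group by a ruthenium hydride and the amine bound beside it. In the drawing C3-H6 and O5-H1 form while Ru6-H6 and N1-H1 break. Both geometries and energies come from the neural network potential OrbMol v2. At the start and at the end the two drawn molecules lie together as one complex. In the arrangement computed, the aromatic ring on C3 faces the ring ligand of Ru6.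

The forecaster had the drawing, the kind of step, the method and a note on the starting form, but no number. The forecaster read the start as a saturated, neutral hydride with the cymene ring filling its coordination sites, and it judged H6 strongly hydridic, the anionic alkoxide oxygen pushing electron density onto Ru6, while it took the proton on N1 as only moderately acidic. It reasoned that the starting form was probably already organised, with H1 hydrogen-bonded to O5, so that little of the barrier went on bringing the partners together. It expected a concerted but asynchronous step, in which the hydride led from Ru6 to C3 and the proton followed almost without cost once O5 became negative. It judged that a weak attractive contact between the aryl ring on C3 and the cymene would ease the saddle point slightly. Against this, it reasoned that the cyclopropyl group and the aryl ring, both conjugated with the carbonyl, made C3 less electrophilic and cost some stabilisation on the way up, it counted the electron-poor imidazolyl substituent as a partial offset, and overall it expected a low barrier. For the product it pictured an unsaturated amido metal centre, stabilised by donation from the nitrogen lone pair and still hydrogen-bonded to the new alcohol, and it expected the loss of the conjugated carbonyl to offset the gain from the new bonds, leaving the step almost thermoneutral and slightly downhill. At the saddle point it expected Ru6-H6 to be only modestly stretched from its usual length and C3-H6 to be still long.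

OrbMol v2 was fitted to ωB97M-V/def2-TZVPD; a small network taught at that level on similar steps corrected its electronic energies. Zero-point energy is left out of the electronic energies, while a hydrogen moves in this step. The scale is gas-phase electronic energy, from the starting form. The step takes a climb of 15.2 kcal/mol to the saddle point. A single conformer and arrangement of the partners was followed, and a lower one is not ruled out. On the barrier the forecaster said 8.0 kcal/mol, which is 7.2 kcal/mol too low. The end lies 2.5 kcal/mol above the start. The profile also holds a barrier that comes to 12.7 kcal/mol for the way back. For end minus start the guess stood at -1.5 kcal/mol, 4.0 kcal/mol too low. No bond lengths are given for the start and the end, as too few were checked. The hydride still bridges metal and carbon at the transition state, nearer to carbon, while the proton is on the move. C3-H6 is 1.21 Å at the top of the barrier. For C3-H6 in the transition structure the guess stood at 1.52 Å, 0.31 Å too long. At the top of the barrier Ru6-H6 comes to 1.98 Å. On Ru6-H6 at the saddle point the forecaster gave 1.74 Å, which is 0.24 Å too short. O5-H1 is 1.41 Å at the top of the barrier, and at the top of the barrier N1-H1 comes to 1.13 Å. O5-C3 measures 1.33 Å at the top of the barrier, and at the top of the barrier Ru6-N1 measures 2.12 Å. At the top of the barrier the angle Ru6-H6-C3 comes to 146°, and at the top of the barrier the angle N1-H1-O5 comes to 171°. A stop on the way, at an ion pair in which only the hydride has moved, is not ruled out by this method, and it would mean a second saddle point.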